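What did the forecaster have to go on? Only the drawn structures, the list of bonds that change and the kind of calculation that was to come. The reactants are `C[CH:8]=[CH2:4]` and `N=[C:1]=[O:2]`, and the product is `[H]/N=[C:1]1/[O:2][CH:8](C)[CH2:4]1`. No length, no bond order and no energy was on view.

What do the drawings alone say? C4 is the methylene carbon of the alkene, and C8 is its neighbour, which bears the methyl group. C1 is the carbon that stands between nitrogen and O2. Two new bonds appear in the product: C4-C1 forms, and C8-O2 forms. C8-C4 drops to a single bond, and C1-O2 drops to a single bond. The product holds a four-membered ring of three carbons and one oxygen, with the imine nitrogen outside it.

How did the forecaster reason about the two new bonds? The forecaster judged C1 to be the electrophilic site. It thought that the methyl group pushes electron density toward C4 and would steady positive character on C8. From this it expected a fairly short C4-C1 distance at the saddle point, and it expected the C8-O2 distance to be clearly the longer of the two.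

How did it reason about the height and the look of the saddle point? The forecaster argued that the alkene carries no activating group and that the small ring would bring little gain in energy. The barrier should therefore be high, it thought, though somewhat eased by the methyl group. The forecaster pictured one new bond developed and the other only beginning, and it concluded that the transition state would be central.

Bond orders (Wiberg, IAO basis) and IAO charges are ours, at B3LYP-D3(BJ)/def2-SVP on the geometries of the RGD1 data set. The saddle point and the energies are that set's own: electronic energies at B3LYP-D3/TZVP in the gas phase, each side as the set optimised it, each molecule on its own. The set assigned the saddle point to this reaction with a trained classifier, and it reports no path followed from it at a DFT level.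

How long are the two new bonds at the saddle point? The optimised structure has C4-C1 at 1.82 Å at the transition state. On this carbon-carbon distance, the forecast of 1.97 Å for C4-C1 came out 0.15 Å too long, which counts as a hit. The carbon-oxygen contact comes next, with C8-O2 at 2.12 Å. The forecast of 2.35 Å for C8-O2 came out 0.23 Å too long.

How far has each bond come? In terms of bond order, C4-C1 has made 56% of its change in bond order, and C8-O2 has made 24% of its change in bond order. Across both, the two forming bonds have made 40% of their change in bond order on average. As to where the saddle point stands between the two sides: the blind forecast that the transition state would be central holds: this is a central transition state.

How do the two sides compare in energy? The calculation gives a reaction energy of 8.5 kcal/mol. For the way back there is a reverse barrier above the product that comes to 41.6 kcal/mol.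

How high is the forward climb? The data set's energies yield a 50.2 kcal/mol barrier above the separate reactants. The blind forecast of 37.0 kcal/mol for the barrier came out 13.2 kcal/mol too low.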